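Two cyano groups and a difluorophenyl group sit on or next to the reacting atoms of `N#C[C:1]1=[C:10](C#N)[C@:8]2(c3cc(F)cc(F)c3)[CH:3]=[CH:2][C@H:5]1[CH2:11][CH2:7]2>>N#C[c:1]1[c:10](C#N)[c:8](-c2cc(F)cc(F)c2)[cH:3][cH:2][cH:5]1.[CH2:11]=[CH2:7]`.

The step drawn here, read from left to right, is a retro-Diels-Alder loss of an alkene from a bicyclooctadiene to an arene.

What is the reactant? It is a bicyclic molecule with two bridgehead carbons, C8 and C5, joined by three bridges of two carbons each: C10 and C1, C3 and C2, C7 and C11. The bridge of C10 and C1 holds a double bond, and each of its carbons bears a cyano group. The bridge of C3 and C2 holds a further double bond, and each of its carbons bears one hydrogen. The bridge of C7 and C11 is saturated and consists of two methylene groups.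

What sits on the bridgeheads? C8 bears the phenyl ring with its two fluorine atoms, each meta to the bond to C8. C5 bears one hydrogen. C7 is bonded to C8, and C11 is bonded to C5.

Which bonds break? These are C8-C7 and C5-C11, the two bonds that tie the saturated bridge to the bridgeheads. As drawn, no bond forms between atoms that were unbonded in the reactant.

What becomes of the two methylene carbons? C11-C7 rises to a double bond, and these carbons leave as ethylene, `C=C`.

What is new in the other product, `N#C[c:1]1[cH:5][cH:2][cH:3][c:8](-c2cc(F)cc(F)c2)[c:10]1C#N`? C1, C10, C8, C3, C2 and C5 now make up a benzene ring, in which C8-C10, C8-C3, C1-C5 and C5-C2 have gained double-bond character. The cyano groups stand on the adjacent atoms C1 and C10, the difluorophenyl group stands on C8, and C5, C2 and C3 each bear one hydrogen.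

On geometries from B3LYP-D3(BJ)/def2-SVP throughout: electronic energies in the gas phase, with barriers from the reactant at its lowest located minimum.

Between B3LYP-D3(BJ)/def2-SVP and B3LYP-D3(BJ)/def2-TZVP this step's barrier moves by -2.5 kcal/mol: from 30.1 kcal/mol to 27.6 kcal/mol.

Its class, 78 steps computed alike, has a median of -2.5 kcal/mol for that change, with eight of ten from -2.8 kcal/mol to -2.1 kcal/mol: this step lies inside that span.

The barrier at B3LYP-D3(BJ)/def2-SVP with the class's median added came within 0.4 kcal/mol of the barrier at B3LYP-D3(BJ)/def2-TZVP in eight of ten or more of these steps: allow for as much on a next step of the class.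

For this step the sum is 27.6 kcal/mol and the barrier at B3LYP-D3(BJ)/def2-TZVP 27.6 kcal/mol: 0.0 kcal/mol apart, within the allowance. B3LYP-D3(BJ)/def2-TZVP puts this step's barrier too low: on the same geometries ωB97M-V/def2-TZVP gives 36.7 kcal/mol.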